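`CC(=O)[N:7]=[S@:6](c1ccccc1)[CH2:3][CH:2]=[CH2:5]`

One bond has to be made and one broken, C5-N7 and C3-S6, in this reaction: `CC(=O)[N:7]=[S@:6](c1ccccc1)[CH2:3][CH:2]=[CH2:5]>>CC(=O)[N:7]([CH2:5][CH:2]=[CH2:3])[S:6]c1ccccc1`. The step drawn here, read from left to right, is a [2,3] rearrangement of an allyl sulfilimine to an N-allyl sulfenamide.

On the left stands the sulfilimine. Its sulfur, S6, carries a phenyl ring, an allyl chain attached through C3, and a double bond to N7, and it is drawn with a defined handedness. Besides sulfur, N7 carries an acetyl group. The allyl chain starts at the methylene carbon C3, continues to C2, which bears one hydrogen, and ends at the methylene carbon C5.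

On the right stands the sulfenamide, in which N7 has three single bonds: to the acetyl carbon, to S6 and to C5. S6 has two single bonds, to N7 and to the phenyl ring, and it is drawn with no handedness. C5-N7 forms at the carbon that has no bond to sulfur on the left. C3-S6 breaks, and C3 becomes the methylene end of the chain on the right. C2-C3 rises to a double bond, and C5-C2 drops to a single bond. The sulfur-nitrogen bond is drawn double on the left and single on the right.

Electronic energies in the gas phase are used throughout; each reaction energy is taken between the reactant and the product, each at its lowest located minimum; both levels are run on one set of geometries, from B3LYP-D3(BJ)/def2-SVP. The reaction energy of this step is -24.4 kcal/mol at M06-2X/def2-TZVP, -23.1 kcal/mol at ωB97M-V/def2-TZVP; the shift is +1.3 kcal/mol. Within the class, over 70 counted steps, the shift has a median of +1.2 kcal/mol, eight of ten from +0.4 kcal/mol to +1.8 kcal/mol; this step, one of those counted, lies inside that span. For a further step in this class, add 1.2 kcal/mol to its reaction energy at M06-2X/def2-TZVP to estimate the one at ωB97M-V/def2-TZVP, give or take 0.8 kcal/mol, that span's farthest reach from its median; the margin is on the shift between the two levels alone, not on how accurate either level is; 0.8 kcal/mol of margin on a median of 1.2 kcal/mol is more than half: what carries to a further step is the direction of the shift more than its size. Worked on this step, -24.4 kcal/mol plus 1.2 kcal/mol makes -23.2 kcal/mol; the calculation at ωB97M-V/def2-TZVP has -23.1 kcal/mol, a gap of 0.1 kcal/mol, inside the margin; taken over unchanged, the value at M06-2X/def2-TZVP would lie 1.3 kcal/mol from the one at ωB97M-V/def2-TZVP.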